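Student: What has to happen to the bonds in `COC(=O)[C:1]1=[C:9](F)[CH2:7][C:6](=[O:3])[CH2:2]1>>COC(=O)[C:1]([C:9](F)=[CH2:7])=[CH2:2].[C-:6]#[O+:3]`, and what does the calculation make of this step?

Tutor: Two bonds have to break, C7-C6 and C2-C6, and both of them end at the carbonyl carbon C6. No bond forms between atoms that were apart. The step drawn here, read from left to right, is a cheletropic loss of carbon monoxide from a cyclic ketone to a diene. Take the left side of the arrow. The reactant `COC(=O)[C:1]1=[C:9](F)[CH2:7][C:6](=[O:3])[CH2:2]1` is one molecule, a ring of five atoms that contains a ketone group and one carbon-carbon double bond. That double bond joins C1 and C9. C1 carries the methyl ester group, and C9 carries the fluorine atom. C7 and C2 are methylene carbons. On the right side stand two molecules. One of them, `[CH2:7]=[C:9](F)[C:1](=[CH2:2])C(=O)OC`, is an open-chain diene with C7, C9, C1 and C2 in a row. The other, `[C-:6]#[O+:3]`, is carbon monoxide, with C6 and O3 as its two atoms and a formal negative charge on carbon and a formal positive charge on oxygen. C7-C9 rises to a double bond. C1-C2 rises to a double bond. C9-C1 drops to a single bond. C6-O3 is drawn as a double bond on the left and as a triple bond on the right. Each reaction energy is the difference between the separate, relaxed molecules of the two sides: what the product side has, less what the reactant side has; the class is one in which one molecule becomes two; energies, geometries and harmonic frequencies alike come from B3LYP-D3(BJ)/def2-SVP, gas phase; each species counts as an ideal gas at 1 atm, 298.15 K. The correction of this step is -14.6 kcal/mol: its reaction energy is 29.2 kcal/mol in electronic energy and 14.6 kcal/mol in free energy. By itself the entropy term is -12.0 kcal/mol: each of the two products has translation and rotation of its own, where the one reactant had a single share; the remaining -2.6 kcal/mol of the correction comes from zero-point energy and thermal enthalpy. Taking every class together, over 8,144 computed steps in which one molecule becomes two, none larger than 24 non-hydrogen atoms, the median of the corrections is -15.1 kcal/mol and four in five fall between -17.1 kcal/mol and -13.3 kcal/mol; a step of an unknown class can go by this: take 15.1 kcal/mol off its electronic reaction energy, give or take 2.0 kcal/mol. The margin is too narrow for some kinds of splitting, though, which take off about 18 kcal/mol. Set apart as this class, 454 counted steps show a median correction of -14.8 kcal/mol, with -15.3 kcal/mol to -14.1 kcal/mol for four in five; this step's own correction lies inside that range. With the class known, take 14.8 kcal/mol off a further step's electronic reaction energy to get the one in free energy, with a margin of 0.7 kcal/mol, that range's farthest reach from its median; neither margin says how accurate a reaction energy is at this level: each measures the spread of the correction. For this step the count of molecules alone leads to 14.1 kcal/mol, the calculation to 14.6 kcal/mol: a gap of 0.5 kcal/mol, inside the count's margin of 2.0 kcal/mol. The class's rule on this step: 29.2 kcal/mol less 14.8 kcal/mol gives 14.4 kcal/mol, 0.2 kcal/mol from the computed 14.6 kcal/mol, inside the class's margin of 0.7 kcal/mol; here the class's rule comes nearer. This step's electronic reaction energy is better taken from ωB97M-V/def2-TZVP, which on the same geometries gives +24.6 kcal/mol.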